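Draw the two rings side by side, `CN1[CH2:9][CH:1]=[CH:7][CH2:4]1` and `CN1[CH2:9][CH:1]=[C:7](Oc2ccccc2)[CH2:4]1`, and the reacting atoms can be picked out at once. Each ring has a methyl group on the nitrogen and a double bond between C1 and C7. The two carbons joined to the nitrogen, C9 and C4, each carry a hydrogen that has to go: H9 on C9, H4 on C4. For the hydrogen member the whole change is `CN1[CH2:9][CH:1]=[CH:7][CH2:4]1>>Cn1[cH:9][cH:1][cH:7][cH:4]1.[H][H]`. H9-C9 breaks, C4-H4 breaks and H9-H4 forms, and the ring ends as `Cn1cccc1` in the hydrogen member and `Cn1ccc(Oc2ccccc2)c1` in the phenoxy member.

The one change sits on C7: a hydrogen in one member, a phenoxy group in the other. C7 is one of the two carbons of the double bond and gives up no hydrogen. It stands next to C4, a carbon that gives one up.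

The forecaster reasoned that the phenoxy oxygen would pass its lone pair into the double bond and settle the reactant somewhat. The forecaster expected this donation to be less rewarding at the transition state, with the oxygen competing against the ring nitrogen. The forecaster concluded that the phenoxy member would start from a slightly steadier reactant and gain less at the transition state. The forecaster judged the effect to be indirect and expected the hydrogen member to have the lower barrier. The forecaster guessed a figure for that gap as well.

Energies are given in electronic energy at ωB97M-V/def2-TZVP//B3LYP-D3(BJ)/def2-SVP in the gas phase, unless something else is named, and a barrier is counted from the reactant at its lowest located minimum. As to the ranking of the two members, the blind forecast that the hydrogen member would have the lower barrier holds: the barrier in electronic energy above the reactant at its lowest located minimum at ωB97M-V/def2-TZVP//B3LYP-D3(BJ)/def2-SVP in the gas phase for the hydrogen member, 47.4 kcal/mol, is lower than that for the phenoxy member, 49.8 kcal/mol. The blind forecast of 1.5 kcal/mol for the gap by which the hydrogen member would lie below the other, both barriers taken in electronic energy above the reactant at its lowest located minimum at ωB97M-V/def2-TZVP//B3LYP-D3(BJ)/def2-SVP in the gas phase, came out 0.9 kcal/mol too small, which counts as a hit. Going from the hydrogen member to the phenoxy member, the barrier in electronic energy above the reactant at its lowest located minimum at ωB97M-V/def2-TZVP//B3LYP-D3(BJ)/def2-SVP in the gas phase of the phenoxy member lies 2.4 kcal/mol above that of the hydrogen member.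

The structures at the top of these barriers come next, and a note on terms belongs here: the charges are IAO charges and the bond orders are of Wiberg's kind, in the IAO basis, at B3LYP-D3(BJ)/def2-SVP. The phenoxy group stands on C7, next to C4. The bond to ask about now is C4-H4, with its partner H9-C9 beside it. H9-C9 at the transition state of the hydrogen member, 1.50 Å, and C4-H4, 1.50 Å, are about the same. H9-C9 at the transition state of the phenoxy member, 1.50 Å, and C4-H4, 1.51 Å, are about the same. On how far these two bonds have come, at the transition state of the hydrogen member, C4-H4 and H9-C9 are about equally far along, and at the transition state of the phenoxy member, C4-H4 and H9-C9 are about equally far along. Along the path as a whole, the transition state is central in both members.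

That leaves H9-H4, the bond that forms, and the charges on the reacting atoms. The two members are about the same in the H9-H4 distance, the H9-C9 distance, the C4-H4 distance, the charge on H9, the charge on C9, the charge on C4 and the charge on H4, all at the transition state.

The step ends at the finished ring and the hydrogen molecule, and there the reaction energy in electronic energy between the separate, relaxed molecules of the two sides at ωB97M-V/def2-TZVP//B3LYP-D3(BJ)/def2-SVP in the gas phase for the hydrogen member, 5.3 kcal/mol, is lower than that for the phenoxy member, 9.5 kcal/mol. One last look at the two barriers: the barrier in electronic energy above the reactant at its lowest located minimum at B3LYP-D3(BJ)/def2-SVP in the gas phase for the phenoxy member, 47.0 kcal/mol, is higher than that for the hydrogen member, 45.2 kcal/mol.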